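`[c:7]1([N:3]2[CH2:8][CH2:4][N:2]([c:10]3oc4c([n:9]3)cccc4)[CH2:1][CH2:6]2)[cH:5]cccn1`

I begin with the rings. A benzoxazole carries a piperazine ring through the bond C10-N2, and the far nitrogen of that piperazine, N3, carries a pyridine ring through the bond N3-C7. Here is the drawing: `[c:7]1([N:3]2[CH2:8][CH2:4][N:2]([c:10]3oc4c([n:9]3)cccc4)[CH2:1][CH2:6]2)[cH:5]cccn1`. I read the moving part next: C6, C1, N2, C4, C8 and N3 are the whole piperazine ring. The step is a piperazine ring leaving its chair. Both aromatic rings hang on its nitrogens. The source of the coordinates and energies is OrbMol v2 (a neural network potential).

The forecaster began with the nitrogens and judged that N2, feeding its lone pair into the amidine-like unit at C10, sat nearly flat, while N3, donating into the pyridine ring through C7, stayed a little more pyramidal. It reasoned that both aryl groups remained roughly equatorial and that the ring, protecting that conjugation, had to twist mainly about C1-C6 and C4-C8. Flattened nitrogens, it thought, eased the torsional cost at the ring carbon-nitrogen bonds, which put the barrier slightly below that of cyclohexane. It then weighed the eclipsed carbon-carbon bonds of the half-chair passage and the contact between the aryl planes and the methylene hydrogens, and it kept the saving modest. For the end form it pictured a twist-boat with both aryl groups pseudo-equatorial, which lost the staggering of the chair and little conjugation. It placed that form well above the chair and left a shallow well back to the transition region.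

Now I open the calculation. The potential mimics ωB97M-V in def2-TZVPD. What does the ring turn into? The ring starts as a chair and finishes as a boat-like form. What do the atoms around the ring do on the way? The angle sum at N2 goes from about 350° in the chair to 360° at the top and to about 360° in the boat-like form. I take the aromatic groups in turn. The twist about N2-C10 (zero when flat) measures about 0° at the top. The tilt about C7-N3, counted from flat, is about 25° at the top. What does the climb cost? Barriers count from the starting minimum, in gas-phase electronic energy. The computation finds a barrier of 7.5 kcal/mol. The path was traced from one starting conformer. I hold the forecast against that. For the barrier the forecast was 9.5 kcal/mol, 2.0 kcal/mol too high. I turn to the end form. Counted from the start, the final form is 2.3 kcal/mol higher. On the end minus the start the forecaster named 5.0 kcal/mol, which is 2.7 kcal/mol too high. The same profile gives a barrier of 5.2 kcal/mol for the way back. One last note for my own page. The other chair lies beyond this step and was not computed.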